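The ethoxycarbonyl member: `CCOC(=O)[C@@H:4](C)[c:6]1[n:8][o:9][c:5](=O)[o:7]1>>CCOC(=O)[C@@H:4](C)[N:8]=[C:6]=[O:7].O=[C:5]=[O:9]`. The ethyl member: `CC[C@@H:4](C)[c:6]1[n:8][o:9][c:5](=O)[o:7]1>>CC[C@@H:4](C)[N:8]=[C:6]=[O:7].O=[C:5]=[O:9]`. One class holds both reactions shown: taken from left to right as drawn, either one is a loss of carbon dioxide from a dioxazolone to an isocyanate (the Lossen type).

The ethoxycarbonyl member and the ethyl member share one reacting core. On the left-hand side of each stands a five-membered ring of C6, N8, O9, C5 and O7, with a carbonyl oxygen on C5, and the ring is joined through C6 to the stereocentre C4, which carries a methyl group and a hydrogen. On the right-hand side of each stand two separate molecules: an isocyanate holding N8, C6 and O7, and carbon dioxide holding C5, its carbonyl oxygen and O9. The right-hand side has a bond that the left-hand side lacks: C4-N8 forms. C4-C6 breaks, N8-O9 breaks and C5-O7 breaks, and the ring is gone. C6-O7 rises to a double bond, and O9-C5 rises to a double bond. The one group that is changed stands on C4: the ethoxycarbonyl member has an ethoxycarbonyl group there, the ethyl member an ethyl group. On both sides it sits directly on an atom whose bonds change; on the left-hand side C4 holds it next to C6, on the right-hand side next to N8.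

The four reaction energies are electronic energies, computed at B3LYP-D3(BJ)/def2-SVP; in the solvent model no structure is relaxed again: reactants and products stand as optimised in the gas phase; one definition serves both members: right-hand side less left-hand side, taken between the separate, relaxed molecules of the two sides; a difference of 1.0 kcal/mol or less is too close to call; above that, the lower reaction energy is the more negative or less positive one. The reaction energies in the gas phase are -41.1 kcal/mol (the ethoxycarbonyl member) and -40.4 kcal/mol (the ethyl member); the two differ by 0.7 kcal/mol: too close to call. In a conductor-like polarizable continuum model of acetonitrile, -40.4 kcal/mol is computed as the reaction energy of the ethoxycarbonyl member, -39.2 kcal/mol as that of the ethyl member, so that the ethoxycarbonyl member lies 1.2 kcal/mol lower. On paper, the ethyl member's reaction forwards and the ethoxycarbonyl member's backwards add up to an exchange, whose energy is the ethyl member's reaction energy less the ethoxycarbonyl member's. The shifts from the gas phase to the conductor-like model of acetonitrile are +0.7 kcal/mol (the ethoxycarbonyl member) and +1.2 kcal/mol (the ethyl member); the difference reads +0.7 kcal/mol in the gas phase and +1.2 kcal/mol in the conductor-like model of acetonitrile and so changes by 0.5 kcal/mol. For 269 counted pairs from 190 reactions of the class, signs aside, the median is 1.1 kcal/mol for a reaction energy's shift and 0.2 kcal/mol for a difference's change, and 0.5 kcal/mol bounds the change in eight pairs out of ten; a lower member is named in the gas phase in 104 pairs; in the conductor-like model of acetonitrile that member stays lower in 96, gives way in none, and the call is too close in 8; this pair is one of the pairs counted for the class. In the case of one more pair from this class, take the difference in the conductor-like model of acetonitrile to be its value in the gas phase: within 0.5 kcal/mol of that value eight times out of ten; of the 104 ranked pairs the ranking survives in 96; a difference changes by 0.2 kcal/mol in the median, a reaction energy on its own shifts by 1.1 kcal/mol: at least twice as much; the 0.5 kcal/mol reflects how the differences scatter, not how accurate the continuum model is. For this pair the rule is off by 0.5 kcal/mol, a miss within the 0.5 kcal/mol that covers eight pairs in ten; and a ranking is possible in the conductor-like model of acetonitrile (the ethoxycarbonyl member lower) but not in the gas phase.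

How often such an estimate holds was counted on some computed cases of the class; for further cases it may hold less often.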